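On seeing `C=C[C:4]1=[N:9][N:3]=[CH:5][NH:7][CH2:6]1` beside `[H]/[N:7]=[CH:5]/[N:3]=[N:9]\[C:4](=[CH2:6])C=C`, the forecaster thought of an electrocyclic ring opening that moves six electrons around the ring. The drawn structures allow the bookkeeping to be read directly. The reactant is a six-membered ring in which C4 carries a vinyl group and is doubly bound to N9, N3 is doubly bound to C5, N7 bears a hydrogen, and C6 is a saturated methylene. In the product the ring is open. C6-N7 breaks. C4-C6 rises to a double bond, C4-N9 drops to a single bond, N9-N3 rises to a double bond, C5-N3 drops to a single bond, and C5-N7 rises to a double bond. The vinyl group stays on C4 throughout and changes no connectivity.

The forecaster reasoned that opening such a ring trades a sigma bond for a pi bond, and it reasoned that the closure would therefore be the easier direction. It argued further that the azo linkage of the open chain should be a weak way to hold a pair of electrons. Some relief was expected from the lone pair on the departing nitrogen, which the forecaster pictured as feeding the developing pi system. The vinyl substituent was likewise expected to stabilise the emerging diene. On balance the forecaster expected a clearly endothermic step. From that it inferred that the transition state should look like the open chain and that the barrier should exceed those usual for pericyclic closures. The breaking bond was expected to be strongly stretched at the saddle point, with the twisting of the termini already advanced.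

The geometry comes before any energy. In the optimised structures the bond that opens the ring appears as C6-N7 measuring 1.45 Å at the reactant end of the path and C6-N7 measuring 2.15 Å at the transition state. On this distance, the forecast of 2.15 Å for C6-N7 was exactly right, which counts as a hit. The saddle point itself is characterised by a single imaginary frequency of 464i cm-1, and the path has a single stage.

How far the electrons have moved is a matter of bond orders, and a convention is needed: by bond order is meant the Wiberg bond order in the IAO basis, by charge the IAO charge, at B3LYP-D3(BJ)/def2-SVP. The calculation finds a bond order of 0.32 for C6-N7 at the transition state, and C6-N7 has made 69% of its change in bond order. Around the ring of six reacting atoms the other bonds show a bond order of 1.45 for C4-C6, a bond order of 1.27 for C4-N9 and a bond order of 1.56 for N9-N3. The remaining two have a bond order of 1.21 for C5-N3 and a bond order of 1.74 for C5-N7. Regarding the place of the saddle point along the path, the blind forecast that the transition state would be late holds: the transition state is late.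

The energies remain, and they too need a convention: unless something else is named, an energy here is an electronic energy at ωB97M-V/def2-TZVP on geometries from B3LYP-D3(BJ)/def2-SVP in the gas phase, and a barrier is counted from the minimum at the reactant end of the path. Between ring and open chain the computed result is a reaction energy in electronic energy between the minima at the two ends of the path at ωB97M-V/def2-TZVP//B3LYP-D3(BJ)/def2-SVP in the gas phase that comes to 33.1 kcal/mol. For the height of the saddle point, with the saddle point and the minima on both sides kept as optimised at B3LYP-D3(BJ)/def2-SVP, the barrier in electronic energy above the minimum at the reactant end of the path in the gas phase comes to 46.5 kcal/mol at B3LYP-D3(BJ)/def2-SVP, 50.1 kcal/mol at M06-2X/def2-TZVP and 49.5 kcal/mol at ωB97M-V/def2-TZVP. The blind forecast of 36.0 kcal/mol for the barrier in electronic energy above the minimum at the reactant end of the path at ωB97M-V/def2-TZVP//B3LYP-D3(BJ)/def2-SVP in the gas phase was 13.5 kcal/mol too low.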